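Question: for the rearrangement `C[O:3][CH:6](N)[CH:7]=[O:9]>>C[O:3][CH:7]1[O:9][CH:6]1N`, what would one forecast from the structures alone for the barrier, the lengths of the changing bonds and the position of the transition state, and how does each guess compare with the calculation?

The forecaster thought of a methoxy shift joined to a ring closure. The drawn structures show what has to happen. In `C[O:3][CH:6](N)[CH:7]=[O:9]` the methoxy oxygen O3 is bonded to C6, which also carries the amino group, and C6 is bonded to the aldehyde carbon C7. In `C[O:3][CH:7]1[O:9][CH:6]1N` the methoxy group stands on C7, and O9 bridges C6 and C7 in a three-membered ring. So C6-O3 breaks, C7-O3 forms, C6-O9 forms, and C7-O9 drops to a single bond. The reacting atoms C6, O3, C7 and O9 make up a ring of four atoms at the transition state.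

The forecaster reasoned that a carbon-oxygen double bond and an open chain would be traded for a small ring and single bonds. It reasoned that such a trade should cost energy, so the saddle point should lie toward the product side. The forecaster held that the amino group on C6 would support positive character on that carbon as O3 departs. It reasoned that this support would let C6-O3 stretch a long way before the ring had to close. The forecaster pictured O9 as an alkoxide-like oxygen drawing near C6, so it expected C6-O9 to be the shorter of the two contacts to C6 at the saddle point. The forecaster argued that charge separation with nothing around the molecule to soften it should make the climb costly, even with the help of the amino group.

Now the calculation, geometry first. The saddle point shows 1.57 Å for C7-O3 and 2.30 Å for C6-O9 and 2.20 Å for C6-O3 at the transition state. For comparison, the calculation gives C6-O3 measuring 1.43 Å at the reactant end of the path, and for the closed ring it gives C6-O9 measuring 1.47 Å at the product end of the path. Of the two contacts to C6, C6-O9 at the transition state, 2.30 Å, is longer than C6-O3, 2.20 Å.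

How far has each bond come? On the meaning of the terms, the charges are IAO charges and the bond orders are of Wiberg's kind, in the IAO basis, at B3LYP-D3(BJ)/def2-SVP. For the departing methoxy oxygen, C6-O3 has made 83% of its change in bond order at the transition state. For its new attachment, C7-O3 has made 63% of its change in bond order. For the ring closure, C6-O9 has made 13% of its change in bond order. The calculation also finds that on average the three forming and breaking bonds stand at 53% of their change in bond order. As for the sequence, along the path C6-O3 changes before C6-O9, and the path has a single stage.

Where does the charge go while O3 moves across? On the carbonyl oxygen the calculation gives a charge of -0.37 e on O9 at the reactant end of the path and a charge of -0.62 e on O9 at the transition state. On the carbon that bears the amino group it gives a charge of 0.15 e on C6 at the reactant end of the path and a charge of 0.12 e on C6 at the transition state.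

With the geometry settled, the energies can be read, and here what follows is electronic energy at M06-2X/def2-TZVP on geometries from B3LYP-D3(BJ)/def2-SVP in the gas phase wherever nothing else is named, with each barrier counted from the minimum at the reactant end of the path. The calculation gives a barrier of 43.8 kcal/mol in electronic energy above the minimum at the reactant end of the path at M06-2X/def2-TZVP//B3LYP-D3(BJ)/def2-SVP in the gas phase. For the step from end to end it gives a reaction energy of 11.1 kcal/mol in electronic energy between the minima at the two ends of the path at M06-2X/def2-TZVP//B3LYP-D3(BJ)/def2-SVP in the gas phase.

The verdicts go guess by guess. On the height of the climb, the blind forecast of 48.0 kcal/mol for the barrier in electronic energy above the minimum at the reactant end of the path at M06-2X/def2-TZVP//B3LYP-D3(BJ)/def2-SVP in the gas phase came out 4.2 kcal/mol too high. On the bond that breaks, the blind forecast of 2.05 Å for C6-O3 at the transition state came out 0.15 Å too short, which counts as a hit. On the ring-closing contact, the forecast of 1.95 Å for C6-O9 came out 0.35 Å too short. On the place of the saddle point along the path, the blind forecast that the transition state would be late does not hold: the saddle point is central.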